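Which bonds have to be made and broken in `CC(=O)Oc1ccc(-[c:6]2[n:4][s:1][c:2](=O)[o:5]2)o1>>CC(=O)Oc1ccc([C:6]#[N+:4][S-:1])o1.O=[C:2]=[O:5]`, and what is each molecule on the two sides?

Broken are C6-O5 and S1-C2, two bonds of one ring. Made is extra bonding between atoms that are already joined: C6-N4 rises to a triple bond, and C2-O5 rises to a double bond. The step drawn here, read from left to right, is a loss of carbon dioxide from a 1,3,4-oxathiazol-2-one to a nitrile sulfide.

Let us take the left side slowly. The reactant `CC(=O)Oc1ccc(-[c:6]2[n:4][s:1][c:2](=O)[o:5]2)o1` is built from two five-membered rings joined by one single bond. One of them is a furan ring, whose oxygen stands between the two carbons that bear substituents. One of these carbons carries an acetyloxy group, an ester attached through its single-bonded oxygen. The other is bonded to C6, which belongs to the second ring. That ring runs from C6 to N4, on to S1, on to C2, on to O5 and back to C6. C6 has a double bond to N4 and a single bond to O5, and its third partner is the furan carbon. C2 stands between S1 and O5 and holds a carbonyl oxygen outside the ring.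

Now the right side, where two separate molecules stand. `O=[C:2]=[O:5]` is carbon dioxide: C2 is at its centre, double-bonded to O5 and to the former carbonyl oxygen. In `CC(=O)Oc1ccc([C:6]#[N+:4][S-:1])o1`, the nitrile sulfide, C6, N4 and S1 form an open chain on the furan carbon. C6 is bonded to N4 by the triple bond, N4 bears a formal positive charge, and S1, the end of the chain, bears a formal negative charge.

A reaction energy is the difference between the separate, relaxed molecules of the two sides; electronic energies in the gas phase are used throughout; the geometries come from B3LYP-D3(BJ)/def2-SVP and stay the same at both levels. At B3LYP-D3(BJ)/def2-SVP this step's reaction energy is 13.2 kcal/mol; at B3LYP-D3(BJ)/def2-TZVP it is 11.0 kcal/mol; that is a shift of -2.2 kcal/mol. In this class, with 261 steps counted, the shift has its median at -2.9 kcal/mol; -3.2 kcal/mol to -2.2 kcal/mol holds eight of ten; this step, one of those counted, lies at the upper end of that span. With a further step of this class in hand, the estimate of the reaction energy at B3LYP-D3(BJ)/def2-TZVP is the value at B3LYP-D3(BJ)/def2-SVP less 2.9 kcal/mol, usually to within 0.7 kcal/mol, that span's farthest reach from its median; what the margin covers is the shift's spread among the counted steps, not the error of either level. For this step the rule yields 13.2 kcal/mol less 2.9 kcal/mol, that is 10.3 kcal/mol, where B3LYP-D3(BJ)/def2-TZVP gives 11.0 kcal/mol; the difference, 0.7 kcal/mol, is inside the margin.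

How often such an estimate holds was counted on some computed cases of the class; for further cases it may hold less often.

B3LYP-D3(BJ)/def2-TZVP puts this step's reaction energy too low: on the same geometries ωB97M-V/def2-TZVP gives +21.8 kcal/mol.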